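Look at the reaction as drawn: `O=C(C(F)(F)F)/[CH:7]=[S+:9]/[O-:6].c1cc(C[C:5]#[CH:3])co1>>O=C(C(F)(F)F)[C@H:7]1[S:9][O:6][CH:3]=[C:5]1Cc1ccoc1`. Which groups sit on the reacting atoms? C7 carries one hydrogen and a carbonyl group, and the carbon of that carbonyl bears a trifluoromethyl group. C7 is double-bonded to S9, and S9, with a formal positive charge, holds O6, with a formal negative charge. What about the other partner? C3 is the terminal alkyne carbon with its hydrogen, and C5 carries a methylene group that leads to a furan ring. In the product, C7-C5 and O6-C3 are new bonds, C7-S9 drops to a single bond, C3-C5 drops from a triple to a double bond, and C7, S9, O6, C3 and C5 make up a five-membered ring with no formal charges.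

As drawn, from left to right, this step is a 1,3-dipolar cycloaddition of a sulfine (a thiocarbonyl oxide) to an alkyne. This sulfine has two forms, and this step starts from the one with the larger group on carbon across from the oxygen; its barrier and reaction energy count from that form alone.

The saddle point and the minima on both sides were optimised at B3LYP-D3(BJ)/def2-SVP, and every other level you meet here is a single point on those structures. Two questions are open for you. How high is the barrier, level by level? And how far does each value lie from the value at the level of the optimisation? Here the level is B3LYP-D3(BJ)/def2-SVP in the gas phase, energies are told in electronic energy and a barrier is measured from the separated molecules, save where something else is named.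

So what do the optimised structures give directly? The calculation has a barrier that comes to 7.3 kcal/mol above the separated molecules, in electronic energy at B3LYP-D3(BJ)/def2-SVP in the gas phase. Now keep the structures and change the level. The first single point yields a barrier that comes to 19.1 kcal/mol above the separated molecules, in electronic energy at B3LYP/def2-SVP//B3LYP-D3(BJ)/def2-SVP in the gas phase. Take the next level and you find a barrier that comes to 11.0 kcal/mol above the separated molecules, in electronic energy at M06-2X/6-31G(d)//B3LYP-D3(BJ)/def2-SVP in the gas phase. A further single point brings a barrier that comes to 17.0 kcal/mol above the separated molecules, in electronic energy at ωB97X-D/6-311+G(d,p)//B3LYP-D3(BJ)/def2-SVP in the gas phase. The final one in the series has a barrier that comes to 23.4 kcal/mol above the separated molecules, in electronic energy at ωB97X-D/def2-TZVP//B3LYP-D3(BJ)/def2-SVP in the gas phase.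

What about the two ends of the path? Here you start again from the optimised structures, with a reaction energy that comes to -66.0 kcal/mol between the separate, relaxed molecules of the two sides, in electronic energy at B3LYP-D3(BJ)/def2-SVP in the gas phase. The first single point has a reaction energy that comes to -54.7 kcal/mol between the separate, relaxed molecules of the two sides, in electronic energy at B3LYP/def2-SVP//B3LYP-D3(BJ)/def2-SVP in the gas phase. Next in the series stands a reaction energy that comes to -70.0 kcal/mol between the separate, relaxed molecules of the two sides, in electronic energy at M06-2X/6-31G(d)//B3LYP-D3(BJ)/def2-SVP in the gas phase. Then you meet a reaction energy that comes to -61.5 kcal/mol between the separate, relaxed molecules of the two sides, in electronic energy at ωB97X-D/6-311+G(d,p)//B3LYP-D3(BJ)/def2-SVP in the gas phase. The series closes with a reaction energy that comes to -50.8 kcal/mol between the separate, relaxed molecules of the two sides, in electronic energy at ωB97X-D/def2-TZVP//B3LYP-D3(BJ)/def2-SVP in the gas phase.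

Now return to the barrier and take the second question, with the levels in the same order. In electronic energy in the gas phase, the change from B3LYP-D3(BJ)/def2-SVP to B3LYP/def2-SVP//B3LYP-D3(BJ)/def2-SVP raises the barrier, counted from the separated molecules, by 11.8 kcal/mol. What of the next level? In electronic energy in the gas phase, the change from B3LYP-D3(BJ)/def2-SVP to M06-2X/6-31G(d)//B3LYP-D3(BJ)/def2-SVP raises the barrier, counted from the separated molecules, by 3.7 kcal/mol. And the one behind it? In electronic energy in the gas phase, the change from B3LYP-D3(BJ)/def2-SVP to ωB97X-D/6-311+G(d,p)//B3LYP-D3(BJ)/def2-SVP raises the barrier, counted from the separated molecules, by 9.7 kcal/mol. That leaves the final single point: in electronic energy in the gas phase, the change from B3LYP-D3(BJ)/def2-SVP to ωB97X-D/def2-TZVP//B3LYP-D3(BJ)/def2-SVP raises the barrier, counted from the separated molecules, by 16.1 kcal/mol.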